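What sits on the reacting atoms as drawn? In the imine `C/[N:1]=[CH:9]\C`, N1 carries a methyl group and a double bond to C9, and C9 carries one hydrogen and a methyl group. In the ether `C[O:2][CH2:6]C`, O2 carries a methyl group and is joined to C6, a methylene carbon with a methyl group of its own. Both molecules are neutral as drawn, and so is the product, `C[N:1]([C@@H:9](C)[O:2]C)[CH2:6]C`.

A carbon-nitrogen bond forms, a carbon-oxygen bond forms, a carbon-oxygen bond breaks and a carbon-nitrogen double bond becomes a single bond: this step and the other members of its class, steps that start from two molecules, taken from a public data set and computed anew, share this pattern of bonds. Of a structure only the changing bonds, and which of them have an atom in common, decide on membership; 10 non-hydrogen atoms is the largest member's size.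

Which bonds change, and between which atoms? C6-O2 breaks, C6-N1 forms, O2-C9 forms, and C9-N1 drops to a single bond. The ethyl group, with C6 as its methylene end, passes from oxygen to nitrogen, and O2 takes up a place on C9.

Which atoms make up the ring at the saddle point? The four reacting atoms N1, C9, O2 and C6 form it.

What is new in the product? N1 now bears three carbon groups: the methyl group, the ethyl group and C9. C9 is now a stereocentre, drawn with a defined configuration, and bears N1, O2, a methyl group and a hydrogen.

Gas phase, electronic energies, barriers from the separated molecules; the geometries come from B3LYP-D3(BJ)/def2-SVP. From B3LYP-D3(BJ)/def2-SVP to ωB97M-V/def2-TZVP this step's barrier goes from 72.3 kcal/mol to 77.9 kcal/mol: by +5.6 kcal/mol. Over 70 steps of the class, computed alike, that change has a median of +4.3 kcal/mol; its middle eight tenths run from +2.3 kcal/mol to +7.9 kcal/mol: this step lies inside that span. The barrier at ωB97M-V/def2-TZVP of a next step computed alike is estimated by its barrier at B3LYP-D3(BJ)/def2-SVP with the class's median added, give or take 3.6 kcal/mol: of the steps counted, eight of ten or more bear that out. 5.6 kcal/mol is this step's miss with nothing added, 1.3 kcal/mol its miss with the median added (72.3 kcal/mol gives 76.6 kcal/mol, against 77.9 kcal/mol at ωB97M-V/def2-TZVP); the second is within the allowance. This step belongs to the 70 steps counted.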